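`[CH:9]#[N+:5][S-:2].CS[CH:7]=[CH2:4]`

C9 is the atom to watch. In `[CH:9]#[N+:5][S-:2]` it carries a hydrogen; in `Clc1ccccc1[C:9]#[N+:5][S-:2]` it carries a 2-chlorophenyl group. C9 is bonded to N5, and S2 stands at the other end of the chain, also bonded to N5. The partner in both reactions is `CS[CH:7]=[CH2:4]`, with a methylthio group on C7 and a methylene end at C4.

The reaction of the hydrogen member is drawn as `[CH:9]#[N+:5][S-:2].CS[CH:7]=[CH2:4]>>CS[C@@H:7]1[S:2][N:5]=[CH:9][CH2:4]1`. C9-C4 forms, S2-C7 forms, C9-N5 drops to a double bond, and C4-C7 drops to a single bond. The product `CS[C@H]1CC=NS1` holds a five-membered ring, and `CS[C@H]1CC(c2ccccc2Cl)=NS1` holds the same ring with the 2-chlorophenyl group on it. So the varied group stands directly on an atom that gains a bond.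

What should such a group do to the barrier? The forecaster reasoned that the parent dipole, with hydrogen on C9, would have no way to spread its charge. It expected an aryl group to conjugate with the carbon-nitrogen triple bond and the negative charge on sulfur, and it expected that conjugation to stabilise the dipole in its ground state. The forecaster thought that part of this stabilisation would be lost at the transition state as C9 moved toward a trigonal carbon. It expected the ortho chlorine to add a small penalty near C4. The forecaster judged that the chlorine's pull on the dipole's empty orbital would be outweighed by those two costs. The forecaster concluded that the hydrogen member would have the lower barrier, and it put a definite figure on the gap.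

The level is ωB97M-V/def2-TZVP//B3LYP-D3(BJ)/def2-SVP in the gas phase and the energies are given in electronic energy, unless something else is named; a barrier is counted from the separated molecules. On the order of the two members, the blind forecast that the hydrogen member would have the lower barrier holds: the barrier in electronic energy above the separated molecules at ωB97M-V/def2-TZVP//B3LYP-D3(BJ)/def2-SVP in the gas phase for the hydrogen member, 6.5 kcal/mol, is lower than that for the 2-chlorophenyl member, 8.4 kcal/mol. Set side by side, the barrier in electronic energy above the separated molecules at ωB97M-V/def2-TZVP//B3LYP-D3(BJ)/def2-SVP in the gas phase of the 2-chlorophenyl member lies 1.9 kcal/mol above that of the hydrogen member. The blind forecast of 3.0 kcal/mol for the gap by which the hydrogen member would lie below the other, both barriers taken in electronic energy above the separated molecules at ωB97M-V/def2-TZVP//B3LYP-D3(BJ)/def2-SVP in the gas phase, came out 1.1 kcal/mol too large, which counts as a hit.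

What do the two transition states look like? The bond orders are of Wiberg's kind, in the IAO basis, at B3LYP-D3(BJ)/def2-SVP. As for the place on the path, the transition state is early in both members.

The varied group sits on C9, and the bond to ask about next is C9-C4; S2-C7 is the other new bond. The two members are about the same in the mean share of their change in bond order that the two forming bonds have made, the share of its change in bond order that C9-C4 has made and the share of its change in bond order that S2-C7 has made, all at the transition state.

How evenly do the two new bonds change? The synchronicity at the transition state of the hydrogen member, 0.71, is smaller than that at the transition state of the 2-chlorophenyl member, 0.78.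

Where does the step end? The reaction energy in electronic energy between the separate, relaxed molecules of the two sides at ωB97M-V/def2-TZVP//B3LYP-D3(BJ)/def2-SVP in the gas phase for the hydrogen member, -54.5 kcal/mol, is lower than that for the 2-chlorophenyl member, -52.1 kcal/mol.

One further pair of barriers remains. The barrier in electronic energy above the separated molecules at B3LYP-D3(BJ)/def2-SVP in the gas phase for the 2-chlorophenyl member, 2.6 kcal/mol, is higher than that for the hydrogen member, 0.3 kcal/mol.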